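Question: how far along its path does the saddle point of this step lie, and where does that place the step among the others of its class?

At the reactant end of the path, before any bond has started to change, the reaction stands as drawn: `C[C@H:9]1[CH:2]=[C:1](c2cc(F)cc(F)c2)[CH2:6][N:7]=[N:3]1>>C/[CH:9]=[CH:2]/[C:1](c1cc(F)cc(F)c1)=[CH2:6].[N:7]#[N:3]`. As drawn, from left to right, this step is a retro-Diels-Alder loss of dinitrogen from a 3,6-dihydropyridazine to a diene.

The reactant is `C[C@H:9]1[CH:2]=[C:1](c2cc(F)cc(F)c2)[CH2:6][N:7]=[N:3]1`, a six-membered ring that reads C9, C2, C1, C6, N7, N3 on the way round. It holds two double bonds. One joins the two nitrogen atoms, N7 and N3, and neither nitrogen carries a substituent. The other joins C2 and C1. The two remaining ring atoms, C9 and C6, are saturated carbons, and each stands between a nitrogen atom and one end of the carbon-carbon double bond: C9 is bonded to N3 and C2, and C6 is bonded to N7 and C1.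

The reacting atoms carry different groups. C9 bears a methyl group and one hydrogen and is a stereocentre as drawn. C2 bears one hydrogen. C1 bears a phenyl ring with a fluorine atom at each of its two meta positions. C6 is a methylene group with two hydrogens. The two ring bonds to nitrogen therefore start from different carbons: C9-N3 from the carbon with the methyl group, and C6-N7 from the methylene carbon next to the aryl-bearing C1.

Two bonds break in this step, C9-N3 and C6-N7, and no new bond is drawn between atoms that were apart. The remaining changes are changes of order within the existing connections. C9-C2 rises to a double bond. C1-C6 rises to a double bond. C2-C1 drops to a single bond. N7-N3 rises to a triple bond, and the two nitrogen atoms leave as dinitrogen, `N#N`.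

The carbon fragment leaves as the open-chain diene `[CH2:6]=[C:1](/[CH:2]=[CH:9]/C)c1cc(F)cc(F)c1`. Its four-carbon backbone runs C6, C1, C2, C9, with a methylene end at C6, the aryl group on C1 and the methyl group on C9. The double bond between C9 and C2 is drawn with the methyl group and C1 trans across it.

Counted from the minimum at the reactant end of the path, the energies are electronic, at B3LYP-D3(BJ)/def2-SVP in the gas phase; how far a bond has come is measured by the share made of its change in Wiberg bond order from end to end of the path. This step's barrier is 8.8 kcal/mol and its reaction energy -31.3 kcal/mol. The saddle point in numbers: C9-N3 1.90 Å (bond order 0.53) and C6-N7 1.75 Å (bond order 0.64). On the mean the two breaking bonds have come 38% of their way at the saddle point; the 274 steps of its class computed alike show a median of 38%, eight of ten between 35% and 41%: this step lies inside that span. Up to a reaction energy of -31.5 kcal/mol, their median, these steps make up the more downhill half, with saddle points at a median of 38%; the other half at 39%: within a point of each other: in this class the two halves do not part; this step is of the less downhill half. Beside two other classes computed alike, from the most downhill on, each with its median reaction energy and the median of how far the bonds have come at its saddle points: this step's own class, 274 steps: -31.5 kcal/mol, 38%; 43 steps of the kind a retro-Diels-Alder loss of an alkene from a bicyclooctadiene to an arene: -10.3 kcal/mol, 50%; 210 steps of the kind an electrocyclic ring opening of a cyclobutene: -9.5 kcal/mol, 45%. A next step of this step's class has 3 points to allow for around the class's median: eight of ten or more of its steps keep within that.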